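Let's read the structures before anything else. Here is the substrate, `n1cc(N2CC[C@@H]3CN[C@@H]3C2)cc(C)[c:4]1[Cl:9]`. What does C4 carry? It bears Cl9, and its two ring neighbours are the ring nitrogen and the carbon with the methyl group. The ring carbon opposite C4 holds a bicyclic amine through one of its nitrogens. Now the 4-fluorophenoxide, `Fc1cc[c:7]([O-:8])cc1`. You find the negative charge on O8, which is bonded to C7, and a fluorine on the ring carbon opposite C7. On the other side of the arrow stand `[O:8]([c:7]1ccc(cc1)F)[c:4]1c(cc(cn1)N1CC[C@@H]2CN[C@@H]2C1)C` and `[Cl-:9]`. Compare the two sides and you see C4-O8 form and C4-Cl9 break.

The change drawn is an attack by an anionic nucleophile at a halogen-bearing aromatic carbon.

Now, how high is the barrier of this step? One saddle point can carry several numbers, all correct. Ask two things of each: which kind of energy, and counted from which zero?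

Take the plain case: gas-phase electronic energy is meant, measured from the isolated molecules, unless said otherwise. Behind the energies and geometries stands a neural network potential named OrbMol v2. The step faces a 9.4 kcal/mol barrier, in electronic energy, above the separated molecules. The barrier rests on a single starting conformer.

What changes when you leave bare electronic energy? The next kind you have for this step is free energy. The treatment of low modes after Grimme gives each vibration an entropy between that of a harmonic oscillator and that of a free rotor, closer to the rotor the softer the vibration, while zero-point energy and enthalpy stay harmonic. With that treatment this step carries a 22.2 kcal/mol barrier, in free energy (low modes treated after Grimme, 1 atm and 298 K), above the separate molecules. Free energy instead of electronic energy raises the barrier from the separate molecules by 12.8 kcal/mol.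

Now move the zero. Where do you count from, the partners apart or the partners in contact? The electronic barrier is 25.1 kcal/mol higher from the complex of both partners than from the separate molecules. From that second zero the step stands at a 34.5 kcal/mol barrier, in electronic energy, above the complex of both partners. In free energy the same zero gives a 33.5 kcal/mol barrier, in free energy, above the two partners' complex.

And where does the step lead? This step shows a reaction energy of -14.3 kcal/mol, in electronic energy, between the two end minima, the products staying together as one complex (a count from the complex of the reactants, not from the separate molecules). The potential mimics ωB97M-V with def2-TZVPD. A shift fitted to DFT on steps of this kind lowered the energy of the saddle point by three tenths of a kcal/mol.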